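The question: how far apart do the barriers of this step stand in two kinds of calculation on one set of geometries, does the step go with its class, and what is to be allowed for on a next step of that class? The answer starts from the groups on the reacting atoms, in the drawing `[H]/N=[CH:8]\[C:7](N)=[C:6](\O)[O:1]C>>[H]/N=[CH:8]\[O:1]C.N[C:7]#[C:6]O`. A class here gathers steps in which the same bonds change; in this step a carbon-oxygen bond forms, a carbon-carbon bond breaks, a carbon-oxygen bond breaks and a carbon-carbon double bond becomes a triple bond; its fellow members are steps that start from one molecule, from a public data set, recomputed here. For the class it counts which bonds change and which of them share an atom, nothing else in the molecule; no member has more than 10 non-hydrogen atoms.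

The reactant `[H]/N=[CH:8]\[C:7](N)=[C:6](\O)[O:1]C` is an open chain built on the double bond C6-C7. C6 carries a hydroxyl group and O1, and O1 carries a methyl group. C7 carries an amino group and C8. C8 is an imine carbon: it bears one hydrogen and is double-bonded to a nitrogen that bears one hydrogen. O1 and C8 stand at the two ends of the chain O1, C6, C7, C8. The step takes one molecule to two. C6-O1 breaks, C7-C8 breaks, and the new bond C8-O1 forms between the ends of that chain. C6-C7 rises to a triple bond. At the saddle point the reacting atoms C6, C7, C8 and O1 form a ring of four atoms. In the product `[H]/N=[CH:8]\[O:1]C`, C8 now bears the methoxy oxygen O1 beside its hydrogen and its imine nitrogen. The other product, `N[C:7]#[C:6]O`, is an alkyne, with the hydroxyl group on C6 and the amino group on C7 at its two ends.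

Gas phase, electronic energies, barriers from the minimum at the reactant end of the path; the geometries come from B3LYP-D3(BJ)/def2-SVP. From B3LYP/def2-SVP to B3LYP-D3(BJ)/def2-SVP this step's barrier goes from 88.4 kcal/mol to 88.8 kcal/mol: by +0.4 kcal/mol. The 87 steps of its class computed alike show +0.1 kcal/mol in the median for that change, eight of ten between -0.6 kcal/mol and +0.7 kcal/mol: this step lies inside that span. A small median move, +0.1 kcal/mol: the allowance is what to mind; what carries over to a next step computed alike is the barrier at B3LYP/def2-SVP plus the class's median, with an allowance of 0.7 kcal/mol, as an estimate of the barrier at B3LYP-D3(BJ)/def2-SVP: the sum lay that near in eight of ten or more of the steps counted. For this step the sum of 88.4 kcal/mol and the median is 88.5 kcal/mol; the barrier at B3LYP-D3(BJ)/def2-SVP is 88.8 kcal/mol, 0.3 kcal/mol away, within the allowance; without the median the distance is 0.4 kcal/mol. This step belongs to the 87 steps counted.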